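Reading the groups off `Fc1cccc([C:7]#[N+:6][O-:5])c1.C[C:4]#[C:8]C=O>>C[c:4]1[c:7](-c2cccc(F)c2)[n:6][o:5][c:8]1C=O`: C7 carries the fluorophenyl ring and is bonded to N6, which carries O5. On the alkyne, C4 carries a methyl group and C8 a formyl group. The new bonds are C7-C4 and O5-C8, so a ring closes through C4, C7, N6, O5 and C8.

As drawn, from left to right, this step is a 1,3-dipolar cycloaddition of a nitrile oxide to an alkyne.

The forecaster reasoned that the formyl group should pull electrons from the triple bond. It reasoned that conjugation in the alkynal and the electron-poor alkyne should keep the barrier low. The forecaster expected a very exothermic step from trading two pi bonds for two sigma bonds. It thought that a new five-membered ring should add to the gain, with the aryl and carbonyl groups conjugated to it.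

One saddle point, several barriers, so each one needs its label when I reread this. Unless something else is named, an energy here is an electronic energy at ωB97M-V/def2-TZVP on geometries from B3LYP-D3(BJ)/def2-SVP in the gas phase and a barrier is counted from the separated molecules. How high is the climb, then? The calculation finds a 15.0 kcal/mol barrier at ωB97M-V/def2-TZVP//B3LYP-D3(BJ)/def2-SVP in the gas phase, in electronic energy, above the separated molecules. The blind forecast of 10.0 kcal/mol for the barrier in electronic energy above the separated molecules at ωB97M-V/def2-TZVP//B3LYP-D3(BJ)/def2-SVP in the gas phase turned out 5.0 kcal/mol too low.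

Now the kinds of energy, one at a time, starting from that bare electronic value. Zero-point energy is the vibrational energy a molecule keeps even in its lowest state. With that term included, the saddle point stands at a 15.8 kcal/mol barrier at ωB97M-V/def2-TZVP//B3LYP-D3(BJ)/def2-SVP in the gas phase, in electronic energy with zero-point energy, above the separated molecules. Going from electronic energy to electronic energy with zero-point energy at B3LYP-D3(BJ)/def2-SVP in the gas phase moves the barrier, counted from the separated molecules, by 0.8 kcal/mol: the two values count as about the same.

Enthalpy is next, with a 15.4 kcal/mol barrier at ωB97M-V/def2-TZVP//B3LYP-D3(BJ)/def2-SVP in the gas phase, in enthalpy, above the separated molecules. Going from electronic energy to enthalpy at B3LYP-D3(BJ)/def2-SVP in the gas phase moves the barrier, counted from the separated molecules, by 0.4 kcal/mol: the two values count as about the same.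

Free energy opens with a 28.5 kcal/mol barrier at ωB97M-V/def2-TZVP//B3LYP-D3(BJ)/def2-SVP in the gas phase, in free energy (harmonic, 1 atm), above the separated molecules. Going from electronic energy to free energy (harmonic, 1 atm) at B3LYP-D3(BJ)/def2-SVP in the gas phase raises the barrier, counted from the separated molecules, by 13.5 kcal/mol. What about the low modes? Their treatment after Grimme yields a 29.3 kcal/mol barrier at ωB97M-V/def2-TZVP//B3LYP-D3(BJ)/def2-SVP in the gas phase, in free energy (low modes after Grimme, 1 atm), above the separated molecules. Going from electronic energy to free energy (low modes after Grimme, 1 atm) at B3LYP-D3(BJ)/def2-SVP in the gas phase raises the barrier, counted from the separated molecules, by 14.3 kcal/mol.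

The standard state is the remaining switch. Here the entry is a 26.6 kcal/mol barrier at ωB97M-V/def2-TZVP//B3LYP-D3(BJ)/def2-SVP in the gas phase, in free energy (harmonic, 1 M), above the separated molecules. Going from electronic energy to free energy (harmonic, 1 M) at B3LYP-D3(BJ)/def2-SVP in the gas phase raises the barrier, counted from the separated molecules, by 11.6 kcal/mol. Both switches at once yield a 27.4 kcal/mol barrier at ωB97M-V/def2-TZVP//B3LYP-D3(BJ)/def2-SVP in the gas phase, in free energy (low modes after Grimme, 1 M), above the separated molecules. Going from electronic energy to free energy (low modes after Grimme, 1 M) at B3LYP-D3(BJ)/def2-SVP in the gas phase raises the barrier, counted from the separated molecules, by 12.4 kcal/mol.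

On to the level of theory, back with bare electronic energy and the same geometries. Keeping the structures of the saddle point and of the minima on both sides as B3LYP-D3(BJ)/def2-SVP gave them, the barrier in electronic energy above the separated molecules in the gas phase is 11.1 kcal/mol at B3LYP-D3(BJ)/def2-SVP, 16.5 kcal/mol at B3LYP/6-31G(d), 11.3 kcal/mol at PBE0-D3(BJ)/def2-SVP, 14.8 kcal/mol at ωB97X-D/def2-SVP and 15.0 kcal/mol at ωB97M-V/def2-TZVP.

Three shifts are worth writing down, each on its own line of thought. With B3LYP-D3(BJ)/def2-SVP as the reference, B3LYP/6-31G(d)//B3LYP-D3(BJ)/def2-SVP gives a barrier, counted from the separated molecules, that is 5.4 kcal/mol higher, in electronic energy in the gas phase. The second one to note: with B3LYP-D3(BJ)/def2-SVP as the reference, PBE0-D3(BJ)/def2-SVP//B3LYP-D3(BJ)/def2-SVP moves the barrier, counted from the separated molecules, by no more than 0.2 kcal/mol, in electronic energy in the gas phase: the two values count as about the same. And the third: with B3LYP-D3(BJ)/def2-SVP as the reference, ωB97X-D/def2-SVP//B3LYP-D3(BJ)/def2-SVP gives a barrier, counted from the separated molecules, that is 3.7 kcal/mol higher, in electronic energy in the gas phase.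

Where does the step lead? The geometry's own level has a -72.4 kcal/mol reaction energy at B3LYP-D3(BJ)/def2-SVP in the gas phase, in electronic energy, between the minima at the two ends of the path. The path ends with a -77.7 kcal/mol reaction energy at ωB97M-V/def2-TZVP//B3LYP-D3(BJ)/def2-SVP in the gas phase, in electronic energy, between the minima at the two ends of the path. The separated molecules show a -83.8 kcal/mol reaction energy at ωB97M-V/def2-TZVP//B3LYP-D3(BJ)/def2-SVP in the gas phase, in electronic energy, between the separate, relaxed molecules of the two sides. The blind forecast of -74.0 kcal/mol for the reaction energy in electronic energy between the separate, relaxed molecules of the two sides at ωB97M-V/def2-TZVP//B3LYP-D3(BJ)/def2-SVP in the gas phase turned out 9.8 kcal/mol too high.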